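`FC(F)(F)[C:6]([CH:1]=[CH2:4])=[O:9].C1CO[CH:3]=[CH:7]C1>>FC(F)(F)[C:6]1=[CH:1][CH2:4][C@H:7]2CCCO[C@H:3]2[O:9]1`

`[CH2:4]=[CH:1][CH:6]=[O:9].C1CO[CH:3]=[CH:7]C1>>C1CO[C@@H:3]2[O:9][CH:6]=[CH:1][CH2:4][C@@H:7]2C1`

One class holds both reactions shown: taken from left to right as drawn, either one is a hetero-Diels-Alder reaction of a heterodiene with an alkene.

The single change between the two structures lies at C6: the trifluoroacetyl member carries a trifluoromethyl group on that carbon, and the formyl member carries a hydrogen atom. On the left-hand side of each reaction stand two molecules. One is an open chain in which C4 is doubly bonded to C1, C1 singly bonded to C6, and C6 doubly bonded to O9. The other is a six-membered ring holding one oxygen atom, with a double bond between C7 and C3, and with C3 bonded to that ring oxygen. On the right-hand side stands one molecule with two fused six-membered rings. In both members, two bonds are new: C4-C7 and O9-C3. No bond is lost outright. C4-C1, C6-O9 and C7-C3 each drop to a single bond, and C1-C6 rises to a double bond. The new ring runs through O9, C6, C1, C4, C7 and C3, and it shares C7-C3 with the original ring. The changed group sits on C6 on both sides. That carbon is one of the atoms whose bonds change: on the left it is doubly bonded to O9, on the right to C1. It takes neither new bond, and it stands next to O9, which takes one.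

A difference of 1.0 kcal/mol or less is too close to call; above that, the lower reaction energy is the more negative or less positive one; the reaction energies compared are electronic ones, for the gas phase; the same structures, those optimised at B3LYP-D3(BJ)/def2-SVP, are used at both levels; either member's reaction energy is a difference between the separate, relaxed molecules of the two sides: right-hand side less left-hand side. At M06-2X/def2-TZVP the trifluoroacetyl member shows a reaction energy of -38.1 kcal/mol, the formyl member one of -34.3 kcal/mol; the two differ by 3.8 kcal/mol, with the trifluoroacetyl member the lower. Taken at ωB97M-V/def2-TZVP, the reaction energy is -37.6 kcal/mol in the trifluoroacetyl member's case and -33.7 kcal/mol in the formyl member's; the two differ by 3.9 kcal/mol, with the trifluoroacetyl member the lower. On paper, the formyl member's reaction forwards and the trifluoroacetyl member's backwards add up to an exchange, whose energy is the formyl member's reaction energy less the trifluoroacetyl member's. On going from M06-2X/def2-TZVP to ωB97M-V/def2-TZVP the reaction energy of the trifluoroacetyl member shifts by +0.5 kcal/mol, the one of the formyl member by +0.6 kcal/mol; the difference was +3.8 kcal/mol and becomes +3.9 kcal/mol: a change of 0.1 kcal/mol. In this class, where 112 pairs of 141 reactions are counted, a pair's difference changes by a median of 0.3 kcal/mol, against 0.5 kcal/mol for a reaction energy alone, both as sizes; in eight pairs out of ten the change is 0.5 kcal/mol or less; for the 85 pairs that can be ranked at M06-2X/def2-TZVP, the ranking at ωB97M-V/def2-TZVP is the same in 80, reversed in none and too close to call in 5; this pair was itself counted for the class. For one more pair from the class, no correction is applied: the difference at M06-2X/def2-TZVP is taken over at ωB97M-V/def2-TZVP, and eight times out of ten that misses by 0.5 kcal/mol or less; in 80 of the 85 ranked pairs the lower member stays the same; a difference changes by 0.3 kcal/mol in the median, a reaction energy on its own shifts by 0.5 kcal/mol: more, though not twice as much; what is measured is the change of level, not the error of either level. For this pair the rule is off by 0.1 kcal/mol, a miss within the 0.5 kcal/mol that covers eight pairs in ten; and the trifluoroacetyl member keeps the lower reaction energy from M06-2X/def2-TZVP to ωB97M-V/def2-TZVP.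

How often such an estimate holds was counted on some computed cases of the class; for further cases it may hold less often.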